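`C[C:4](C)=[N:9][NH:2][CH3:8]`

The single change between the two structures is one hydrogen on C8 replaced by a hydroxy group. The hydrogen member is `[CH3:8][NH:2][N:9]=[C:4](C)C`, the hydroxy member `C[C:4](C)=[N:9][NH:2][CH2:8]O`. In both, C8 is the carbon bonded to N2 in the reactant and to N9 in the product, so the varied group sits directly on an atom that exchanges one bond for another. Written with labels, the hydrogen member reads `C[C:4](C)=[N:9][NH:2][CH3:8]>>C[C:4](C)=[N+:9]([NH-:2])[CH3:8]`. Between reactant and product C8-N9 forms and C8-N2 breaks, and the reacting atoms C8, N2 and N9 make a ring of three atoms at the saddle point. The product as drawn carries a formal positive charge on N9 and a formal negative charge on N2.

What does a hydroxy group on the shifting carbon do to the barrier? How long are the two carbon-nitrogen contacts at each saddle point, and what charge sits on C8 and on the two nitrogens there?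

On conventions, what follows is electronic energy at B3LYP-D3/TZVP in the gas phase wherever nothing else is named, with each barrier counted from the reactant as the data set optimised it on its own. The energies are the RGD1 data set's own, at B3LYP-D3/TZVP; the set assigned each saddle point to its reaction with a trained classifier and reports no path followed from any of them at a DFT level; bond orders and charges are ours, at B3LYP-D3(BJ)/def2-SVP on the data set's geometries. For the barrier itself, going from the hydrogen member to the hydroxy member lowers the barrier in electronic energy at B3LYP-D3/TZVP in the gas phase (above the reactant as the data set optimised it on its own) by 7.1 kcal/mol, from 85.0 kcal/mol to 77.9 kcal/mol.

The hydroxy group stands on C8, and C8-N2 is the bond that C8 gives up. In the optimised structures, C8-N2 at the transition state of the hydrogen member, 1.99 Å, is shorter than that bond at the transition state of the hydroxy member, 2.23 Å. The partner to ask about next is the new bond, where C8-N9 at the transition state of the hydroxy member, 2.08 Å, is longer than that bond at the transition state of the hydrogen member, 1.86 Å. Within each member the two contacts can be set against each other: C8-N9 at the transition state of the hydrogen member, 1.86 Å, is shorter than C8-N2, 1.99 Å, and C8-N2 at the transition state of the hydroxy member, 2.23 Å, is longer than C8-N9, 2.08 Å.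

Lengths alone do not say how much of its change each bond has made, and for that a definition is needed: by bond order is meant the Wiberg bond order in the IAO basis, by charge the IAO charge, at B3LYP-D3(BJ)/def2-SVP on the data set's geometries. By that count, C8-N2 is further along than C8-N9 at the transition state of the hydroxy member. As to position between the two sides, the transition state is central in both members.

The charges come next, beginning with the substituted carbon. On that atom, the charge on C8 at the transition state of the hydroxy member, 0.09 e, is more positive than that at the transition state of the hydrogen member, -0.20 e. For the nitrogen that receives the carbon, the charge on N9 at the transition state of the hydroxy member, -0.10 e, is more negative than that at the transition state of the hydrogen member, -0.07 e. For the nitrogen that is left with the formal negative charge in the product, the charge on N2 at the transition state of the hydroxy member, -0.48 e, is more negative than that at the transition state of the hydrogen member, -0.43 e.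

The products are the remaining point of comparison, and here the reaction energy in electronic energy at B3LYP-D3/TZVP in the gas phase (between the molecules of the two sides, each as the data set optimised it on its own) for the hydrogen member, 24.4 kcal/mol, is lower than that for the hydroxy member, 30.5 kcal/mol.

Which of the charges at the transition state goes with the barrier in this pair?

In this pair the lower barrier in electronic energy at B3LYP-D3/TZVP in the gas phase goes with the more negative charge on N2 at the transition state.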